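`C/[N:4]=[C:5](\c1ccc(Cl)cc1)[O:6][c:1]1ccccc1`

Look at the drawing the way you would look at a substrate on the bench. N4 carries a methyl group and is joined by a double bond to C5. C5 also carries a para-chlorophenyl group and a single bond to O6, and O6 holds an unsubstituted phenyl ring through its carbon C1. The step as drawn is `C/[N:4]=[C:5](\c1ccc(Cl)cc1)[O:6][c:1]1ccccc1>>C[N:4]([C:5](c1ccc(Cl)cc1)=[O:6])[c:1]1ccccc1`. The step drawn here, read from left to right, is a Chapman rearrangement. In both structures the methyl group sits on N4 and the para-chlorophenyl group sits on C5. The phenyl ring moves from O6 to N4: C1-N4 forms and C1-O6 breaks. C5-N4 drops to a single bond, and O6-C5 rises to a double bond.

From the structures alone, one would expect N4 to attack C1 and C1-O6 to be severed. The forecaster pictured N4, C5, O6 and C1 as a four-atom loop. The forecaster reasoned that this loop would force a poor angle of attack on the ring. The oxygen would have to pull back from C1 as well. The forecaster concluded that the barrier would be high. The forecaster expected C1-N4 to form ahead of the loss of C1-O6. That lag should give a path with two distinguishable stages through a single saddle. The forecaster judged that the saddle would sit near the middle of the geometric change.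

Now to what the calculation finds along the path. Energies are given in electronic energy at B3LYP-D3(BJ)/def2-SVP in the gas phase, unless something else is named, and a barrier is counted from the minimum at the reactant end of the path. By bond order is meant the Wiberg bond order in the IAO basis. The atoms to watch are N4, C1 and O6. At the ring carbon C1, at 1% of the stretch of the path in which the bonds change the electronic energy at B3LYP-D3(BJ)/def2-SVP in the gas phase is 18.5 kcal/mol above the minimum at the reactant end of the path, with C1-N4 at 2.24 Å (bond order 0.06), C1-O6 at 1.43 Å (0.92).

Where does the transition state lie? The transition state comes at 46% of the stretch of the path in which the bonds change. The blind forecast that the transition state would be central holds: judged by how far the bond changes have come, the transition state is central.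

How high does it stand? The calculation finds a 39.6 kcal/mol barrier in electronic energy above the minimum at the reactant end of the path at B3LYP-D3(BJ)/def2-SVP in the gas phase. The same saddle comes out with a 40.6 kcal/mol barrier in electronic energy above the minimum at the reactant end of the path at ωB97M-V/def2-TZVP//B3LYP-D3(BJ)/def2-SVP in the gas phase. The blind forecast of 40.0 kcal/mol for the barrier in electronic energy above the minimum at the reactant end of the path at B3LYP-D3(BJ)/def2-SVP in the gas phase came out 0.4 kcal/mol too high, which counts as a hit.

C1 trades O6 for N4 in this stretch. C1-N4 is half changed at 46% of the stretch of the path in which the bonds change, and C1-O6 is half changed at 52% of that stretch. The sequence of the two bonds: the blind forecast that C1-N4 would change before C1-O6 along the path has the numbers leaning its way: they put C1-N4 ahead, though not by enough on every measure for a firm call. As for the shape of the path, the forecast that the path would run in two stages does not hold: the path runs in one stage.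

Back to N4 and O6 on the far side of the saddle. Around C1, at 77% of the stretch of the path in which the bonds change the electronic energy at B3LYP-D3(BJ)/def2-SVP in the gas phase is 20.6 kcal/mol above the minimum at the reactant end of the path, with C1-N4 at 1.59 Å (bond order 0.86), C1-O6 at 2.00 Å (0.16). The point at 77% of that stretch is not the path's end: its energy stands 38.2 kcal/mol above the minimum at the product end of the path. The whole step comes with a reaction energy in electronic energy between the minima at the two ends of the path at B3LYP-D3(BJ)/def2-SVP in the gas phase that comes to -17.6 kcal/mol.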